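`C[Si](C)(C)[C:6]1=[CH:8][C@@:9]2(F)[C:10](=O)[O:11][C@@H:7]1[CH:4]=[CH:5]2`

Fluorine sits on C9 and hydrogen on C7, and a trimethylsilyl group stands on C6, the ring neighbour of C7, in the step `C[Si](C)(C)[C:6]1=[CH:8][C@@:9]2(F)[C:10](=O)[O:11][C@@H:7]1[CH:4]=[CH:5]2>>O=[C:10]=[O:11].C[Si](C)(C)[c:6]1[cH:7][cH:4][cH:5][c:9](F)[cH:8]1`. As drawn, from left to right, this step is a retro-Diels-Alder loss of carbon dioxide from the bicyclic adduct of a 2-pyrone and an alkyne. The reactant `C[Si](C)(C)[C:6]1=[CH:8][C@:9]2(F)[CH:5]=[CH:4][C@H:7]1[O:11][C:10]2=O` has C9 and C7 as its two bridgeheads, and three bridges run between them. One bridge is C8-C6, drawn double, with C8 on C9 and C6 on C7. A second is C5-C4, also drawn double, with C5 on C9 and C4 on C7. The third is the lactone link: C10, which carries a carbonyl oxygen and is bonded to C9, and O11, bonded to C7. Two bonds break: C9-C10 and C7-O11. No atoms that stand apart in the reactant are joined in the products. The lactone link leaves as `O=[C:10]=[O:11]`, in which O11-C10 rises to a double bond. The six remaining ring carbons, C9, C8, C6, C7, C4 and C5, make up the benzene ring of `C[Si](C)(C)[c:6]1[cH:7][cH:4][cH:5][c:9](F)[cH:8]1`. In that ring, C8 lies between C9 with its fluorine and C6 with its trimethylsilyl group. Both levels are run on one set of geometries, from B3LYP-D3(BJ)/def2-SVP; electronic energies in the gas phase are used throughout; a reaction energy is the difference between the separate, relaxed molecules of the two sides. This step's reaction energy reads -47.3 kcal/mol at M06-2X/def2-TZVP and -44.6 kcal/mol at ωB97M-V/def2-TZVP: the reaction energy shifts by +2.7 kcal/mol. Among the 367 steps counted for this class, the median shift is +2.7 kcal/mol, with eight of ten between +2.4 kcal/mol and +3.2 kcal/mol; among those counted, this step lies inside that span. For a further step of this class, the reaction energy at ωB97M-V/def2-TZVP is estimated as the one at M06-2X/def2-TZVP plus 2.7 kcal/mol; 0.5 kcal/mol is the margin, that span's farthest reach from its median; what the margin covers is the shift's spread among the counted steps, not the error of either level. Worked on this step, -47.3 kcal/mol plus 2.7 kcal/mol makes -44.6 kcal/mol: the value at ωB97M-V/def2-TZVP, to the tenth.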